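Bonds to make, as read off `C=CC[N:1]=[N+:3]=[N-:4].CC(=O)[C:5]#[CH:2]>>C=CC[n:1]1[n:3][n:4][cH:2][c:5]1C(C)=O`: N1-C5 and N4-C2. No bond is drawn as broken. C5-C2 stands as a triple bond in the alkyne and stays between the same two carbons in the product, and N3-N4 stays too, inside the chain of three nitrogens. The allyl group remains on N1 and the acetyl group on C5. The product holds a five-membered ring of three nitrogens and two carbons.

As drawn, from left to right, this step is a 1,3-dipolar cycloaddition of an azide to an alkyne.

Four things are open. How high is the barrier? What does each level of theory return for it? What does a surrounding medium do to it? And where does the step lead?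

Start with the height. Here the level is ωB97M-V/def2-TZVP//B3LYP-D3(BJ)/def2-SVP in the gas phase, energies are told in electronic energy and a barrier is measured from the separated molecules, save where something else is named. The saddle point on the way to the ring gives a barrier that comes to 16.0 kcal/mol above the separated molecules, in electronic energy at ωB97M-V/def2-TZVP//B3LYP-D3(BJ)/def2-SVP in the gas phase.

Which figure does each level return for those same structures? One set of structures, the saddle point and the minima on both sides as optimised at B3LYP-D3(BJ)/def2-SVP, gives a barrier in electronic energy above the separated molecules in the gas phase of 9.7 kcal/mol at B3LYP-D3(BJ)/def2-SVP, 9.3 kcal/mol at B3LYP-D3(BJ)/6-31G(d), 12.7 kcal/mol at PBE0-D3(BJ)/def2-TZVP, 18.2 kcal/mol at ωB97X-D/def2-TZVP and 16.0 kcal/mol at ωB97M-V/def2-TZVP.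

How far does each of these stand from the level that made the geometries? Taking them in turn, in electronic energy in the gas phase, the change from B3LYP-D3(BJ)/def2-SVP to B3LYP-D3(BJ)/6-31G(d)//B3LYP-D3(BJ)/def2-SVP moves the barrier, counted from the separated molecules, by 0.4 kcal/mol: the two values count as about the same. Next, in electronic energy in the gas phase, the change from B3LYP-D3(BJ)/def2-SVP to PBE0-D3(BJ)/def2-TZVP//B3LYP-D3(BJ)/def2-SVP raises the barrier, counted from the separated molecules, by 3.0 kcal/mol. Then, in electronic energy in the gas phase, the change from B3LYP-D3(BJ)/def2-SVP to ωB97X-D/def2-TZVP//B3LYP-D3(BJ)/def2-SVP raises the barrier, counted from the separated molecules, by 8.5 kcal/mol.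

Now the medium: what happens to the barrier once a continuum surrounds the molecules? Four cases stand side by side. In the first, going from the gas phase to the SMD (solvation model based on density) continuum model of toluene at B3LYP-D3(BJ)/def2-SVP, in electronic energy, moves the barrier, counted from the separated molecules, by 0.3 kcal/mol: the two values count as about the same. In the second, going from the gas phase to a conductor-like polarizable continuum model of toluene at B3LYP-D3(BJ)/def2-SVP, in electronic energy, raises the barrier, counted from the separated molecules, by 1.5 kcal/mol. In the third, going from the gas phase to the SMD (solvation model based on density) continuum model of acetonitrile at B3LYP-D3(BJ)/def2-SVP, in electronic energy, raises the barrier, counted from the separated molecules, by 1.6 kcal/mol. In the fourth, going from the gas phase to a conductor-like polarizable continuum model of acetonitrile at B3LYP-D3(BJ)/def2-SVP, in electronic energy, raises the barrier, counted from the separated molecules, by 2.7 kcal/mol.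

Where does the step lead, once the ring is complete? The calculation finds a reaction energy of -73.6 kcal/mol between the minima at the two ends of the path, in electronic energy at B3LYP-D3(BJ)/def2-SVP in the gas phase. The step has a reaction energy of -74.6 kcal/mol between the minima at the two ends of the path, in electronic energy at ωB97M-V/def2-TZVP//B3LYP-D3(BJ)/def2-SVP in the gas phase.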